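A: The forecaster could see the structures, the bonds that change, the level, the medium and what was asked; it could see no number of the calculation. The reaction as drawn is `O=C(OCC)C1C[N:8](CCC=1)C(C)C.c1(ccc(cc1)[CH2:7][Br:2])F>>CCOC(=O)C1=CCC[N@@+:8](C(C)C)([CH2:7]c2ccc(F)cc2)C1.[Br-:2]`.

B: What stands on the two sides?

A: The substrate holds a six-membered ring with one nitrogen and one double bond, and an ester group stands on a carbon of that double bond. N8 in that ring carries an isopropyl group. The fluorobenzyl bromide carries Br2 on C7, the methylene carbon attached to the ring with the para fluorine. On the right, N8 bears four carbons and a positive charge, and bromide stands apart as an anion. N8-C7 forms and C7-Br2 breaks. The change drawn is an SN2 attack on an alkyl halide by a tertiary amine.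

B: What did the forecaster reason from those structures?

A: The forecaster reasoned that two neutral partners become a separated pair of charges, with only their mutual attraction to stabilise them. That should cost energy. It expected the isopropyl group and the ring carbons on N8 to raise the barrier as well. The forecaster argued that the benzylic position should offset this hindrance.

B: And the two changing bonds?

A: The forecaster expected C7-Br2 to be considerably stretched at the transition state. It reasoned that the groups on N8 and the benzylic looseness should keep N8-C7 somewhat long there.

B: Which numbers do we set against that?

A: Both geometries and energies come from OrbMol v2 (a neural network potential). The zero is the complex of the two partners, with gas-phase free energy (298 K and 1 atm, low modes after Grimme), if nothing else is said.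

B: How large is the barrier, then?

A: The calculation arrives at a 31.0 kcal/mol barrier. The blind guess of 19.0 kcal/mol for the barrier was 12.0 kcal/mol too low. The path started from one starting conformer.

B: What does the saddle point look like?

A: Bond orders (Wiberg) and charges stem from GFN2-xTB. The optimised structure shows N8-C7-Br2 at 155° in the transition state. For the two changing bonds it shows an N8-C7 bond order of 0.37 at the transition state and a C7-Br2 bond order of 0.42.

B: Now N8-C7, the new bond.

A: Two distances describe it: an N8-C7 distance of 1.54 Å at the product end of the path and an N8-C7 distance of 1.99 Å at the transition state. The forecast of 2.05 Å for N8-C7 turned out 0.06 Å too long.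

B: And C7-Br2, the bond that breaks?

A: Here the computed structures show C7-Br2 of length 1.97 Å at the start of the path and a C7-Br2 distance of 2.64 Å in the transition structure. The guess of 2.55 Å for C7-Br2 turned out 0.09 Å too short. The potential imitates ωB97M-V with def2-TZVPD.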